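Two bonds have to be made in `C=CC[N+:9](=[CH2:4])[O-:8].FC(F)(F)c1ccc([C:2]#[CH:7])cc1>>C=CC[N:9]1[CH2:4][C:2](c2ccc(C(F)(F)F)cc2)=[CH:7][O:8]1`: C4-C2 and O8-C7. No bond is drawn as lost outright. C4-N9 drops to a single bond, and the triple bond C2-C7 ends as a double bond. The bond N9-O8 is drawn single on both sides, though N9 carries a formal positive charge and O8 a formal negative charge on the left alone. C4 is the methylene carbon on N9, C2 is the alkyne carbon that bears the ring with the trifluoromethyl group, and C7 is the terminal alkyne carbon with its hydrogen. The allyl group stays on N9 throughout. The new ring of the product holds five atoms: N9, C4, C2, C7 and O8. As drawn, from left to right, this step is a 1,3-dipolar cycloaddition of a nitrone to an alkyne.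

The search for the saddle point and for the minima on both sides was done at B3LYP-D3(BJ)/def2-SVP, the level of the geometries. At the saddle point the reacting atoms form a ring of five atoms. The same structures then serve for single points at two other levels. How high is the barrier at each of these three levels, and how far apart do the numbers lie? Unless something else is named, barriers are counted from the complex of the two partners and given in electronic energy, in the gas phase, at B3LYP-D3(BJ)/def2-SVP.

The first set of single points keeps the functional of the geometries and uses another basis set. In electronic energy in the gas phase, the change from B3LYP-D3(BJ)/def2-SVP to B3LYP-D3(BJ)/def2-TZVP//B3LYP-D3(BJ)/def2-SVP raises the barrier, counted from the complex of the two partners, by 2.4 kcal/mol. The second set has another functional and another basis set. In electronic energy in the gas phase, the change from B3LYP-D3(BJ)/def2-SVP to M06-2X/6-31G(d)//B3LYP-D3(BJ)/def2-SVP moves the barrier, counted from the complex of the two partners, by 0.9 kcal/mol: the two values count as about the same.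

Now the barriers themselves, beginning from the level of the geometries. On the geometries optimised at B3LYP-D3(BJ)/def2-SVP, the saddle point's and those of the minima on both sides, the barrier in electronic energy above the complex of the two partners in the gas phase comes to 15.3 kcal/mol at B3LYP-D3(BJ)/def2-SVP, 17.7 kcal/mol at B3LYP-D3(BJ)/def2-TZVP and 16.2 kcal/mol at M06-2X/6-31G(d).

What of the two ends of the path, taken against each other? The optimised minima have a reaction energy of -44.7 kcal/mol in electronic energy between the minima at the two ends of the path at B3LYP-D3(BJ)/def2-SVP in the gas phase. The first set of single points on those minima gives a reaction energy of -39.0 kcal/mol in electronic energy between the minima at the two ends of the path at B3LYP-D3(BJ)/def2-TZVP//B3LYP-D3(BJ)/def2-SVP in the gas phase. The second set gives a reaction energy of -50.8 kcal/mol in electronic energy between the minima at the two ends of the path at M06-2X/6-31G(d)//B3LYP-D3(BJ)/def2-SVP in the gas phase.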